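`COC(=O)[CH-:6][S@@+:7](C)[CH2:5][C:4](c1ccoc1)=[CH2:1]`

C1-C6 has to be made and C5-S7 has to be broken in this reaction: `COC(=O)[CH-:6][S@@+:7](C)[CH2:5][C:4](c1ccoc1)=[CH2:1]>>COC(=O)[C@@H:6]([CH2:1][C:4](c1ccoc1)=[CH2:5])[S:7]C`. The step drawn here, read from left to right, is a [2,3]-sigmatropic rearrangement of an allylic sulfonium or ammonium ylide.

In the reactant, S7 carries a positive formal charge and is drawn with a defined configuration. It is bonded to three carbons: a methyl group, C6 and the methylene carbon C5. C6 carries a negative formal charge, one hydrogen and a methyl ester group. C5 is bonded to C4, and C4 bears a furan ring, attached through a ring carbon that has no bond to the ring oxygen. C4 also has a double bond to the terminal methylene carbon C1. C1 and C6 have no bond between them in the reactant: they stand at the two ends of the chain C6, S7, C5, C4, C1.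

The new sigma bond joins those two ends, and the chain is cut at C5-S7. C1-C4 drops to a single bond, and C4-C5 rises to a double bond. In the product, C5 is the terminal methylene carbon, and C1 is a methylene carbon linking C4 to C6. C6 is now a stereocentre with a drawn configuration, bearing its hydrogen, the ester group, C1 and S7. S7 is a neutral sulfur bearing the methyl group and C6, and the formal charges of the reactant are gone.

Both barriers count from the reactant at its lowest located minimum, at B3LYP-D3(BJ)/def2-SVP in the gas phase, with geometries and harmonic frequencies of that level; in this class one molecule passes through the saddle point. To the electronic barrier is added the change in zero-point energy, the energy that a molecule's vibrations keep even at absolute zero. -1.4 kcal/mol: that is the correction of this step, whose barrier is 10.5 kcal/mol in electronic energy and 9.1 kcal/mol with zero-point energy. The corrections of 67 counted steps of the class have a median of -0.9 kcal/mol; four fifths lie from -1.5 kcal/mol to -0.6 kcal/mol; the step told here lies inside that range. On a further step of the class take 0.9 kcal/mol off the electronic barrier and keep a margin of 0.6 kcal/mol: that held in at least four of five counted steps. The rule's answer for this step is 9.6 kcal/mol, the calculated barrier 9.1 kcal/mol; they part by 0.5 kcal/mol: inside the margin.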